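Start with what sits on and next to the reacting atoms in the drawing: `CS[C:5](=[S:4])[O:9][c:6]1cccc(-c2c(F)c(F)c(F)c(F)c2F)c1>>CS[C:5]([S:4][c:6]1cccc(-c2c(F)c(F)c(F)c(F)c2F)c1)=[O:9]`. The step drawn here, read from left to right, is a 1,3 shift of an aryl group from oxygen to sulfur in O-aryl thiono compounds. In the reactant, C5 carries three groups: S4 through a double bond, O9 through a single bond, and a sulfur atom with a methyl group on it, also through a single bond. S4 is bonded to C5 alone. O9 has two neighbours, C5 and C6. C6 is a carbon of a benzene ring, and the two ring carbons next to it each bear a hydrogen. One of those two carbons has, on its far side, the ring carbon that holds a pentafluorophenyl group, which puts that group meta to C6. The two rings are joined by a single carbon-carbon bond, and all five free positions of the outer ring bear fluorine. Going from left to right, the C6-O9 bond breaks and the C6-S4 bond forms. The O9-C5 bond rises to a double bond, and the C5-S4 bond drops to a single bond. What is new in the product is a carbonyl group, C5 double-bonded to O9, and a sulfur bridge: S4 now links C5 to C6, and C6 bears sulfur where it bore oxygen. Gas phase, electronic energies, barriers from the reactant at its lowest located minimum; the geometries come from B3LYP-D3(BJ)/def2-SVP. Between M06-2X/def2-TZVP and ωB97M-V/def2-TZVP this step's barrier moves by -2.5 kcal/mol: from 43.9 kcal/mol to 41.4 kcal/mol. For that change the class's median is -2.6 kcal/mol over 253 steps computed alike; eight of ten lie between -2.8 kcal/mol and -2.4 kcal/mol; this step lies inside that span. For a next step computed alike expect the barrier at ωB97M-V/def2-TZVP within 0.2 kcal/mol of its barrier at M06-2X/def2-TZVP plus the class's median: eight of ten or more of the counted steps lay inside. Left as it stands, this step's 43.9 kcal/mol at M06-2X/def2-TZVP lies 2.5 kcal/mol from its barrier at ωB97M-V/def2-TZVP; adding the median gives 41.3 kcal/mol and leaves 0.1 kcal/mol: within the allowance. The 253 steps counted include this step.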